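Question: by which shape of the six-membered transition state, chair or boat, does the rearrangement `CO/[CH:7]=[CH:8]/[O:3][CH2:6][CH:2]=[CH2:4]>>CO[C@@H:7]([CH2:4][CH:2]=[CH2:6])[CH:8]=[O:3]` have which barrier, and what sets the two saddle points apart?

Start from the reactant as drawn, `CO/[CH:7]=[CH:8]/[O:3][CH2:6][CH:2]=[CH2:4]`. The oxygen O3 links two pieces. On one side stands the allyl piece, in which the methylene carbon C6 is bonded to O3 and to C2, and C2 carries a double bond to the terminal methylene C4. On the other side stands the vinyl piece, C8 bonded to O3 and doubly bonded to C7. C7 bears a methoxy group; C2, C4 and C6 bear only hydrogen. In the product `CO[C@@H:7]([CH2:4][CH:2]=[CH2:6])[CH:8]=[O:3]` C7 is a stereocentre next to an aldehyde group made of C8 and O3.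

The bonds are the same on both paths. C7-C4 forms and O3-C6 breaks. C8-O3 rises to a double bond, and C6-C2 rises to a double bond. C7-C8 drops to a single bond, and C2-C4 drops to a single bond. The reacting atoms form a ring of six atoms at the transition state, and the fork lies only in the shape of that ring, chair or boat.

From the structures alone, the forecaster reasoned that an open-chain ether of this kind would keep its six ring atoms staggered in the chair. It expected eclipsed ends and poorer overlap across the ring in the boat. The forecaster thought that the methoxy group on C7 would be pushed toward the allyl piece in the boat, and that this would add to the boat's penalty. The forecaster argued that the methoxy oxygen would ease both paths alike, so the order should stay untouched. The forecaster expected that the chair path would have the lower barrier, by the margin it thought usual for simple open-chain cases.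

Geometry comes next. The chair saddle point has C7-C4 at 2.41 Å and O3-C6 at 1.95 Å at the chair transition state. The boat saddle point has C7-C4 at 2.51 Å and O3-C6 at 2.05 Å at the boat transition state.

For the energies a convention is needed: unless something else is named, an energy here is an electronic energy at ωB97M-V/def2-TZVP on geometries from B3LYP-D3(BJ)/def2-SVP in the gas phase, and a barrier is counted from the reactant at its lowest located minimum. On the order of the two barriers, the blind forecast that the chair path would have the lower barrier holds: the barrier in electronic energy above the reactant at its lowest located minimum at ωB97M-V/def2-TZVP//B3LYP-D3(BJ)/def2-SVP in the gas phase on the chair path, 29.7 kcal/mol, is lower than that on the boat path, 34.9 kcal/mol. The blind forecast of 5.0 kcal/mol for the gap by which the chair path would lie below the other, both barriers taken in electronic energy above the reactant at its lowest located minimum at ωB97M-V/def2-TZVP//B3LYP-D3(BJ)/def2-SVP in the gas phase, came out 0.2 kcal/mol too small, which counts as a hit. In the calculation the barrier in electronic energy above the reactant at its lowest located minimum at ωB97M-V/def2-TZVP//B3LYP-D3(BJ)/def2-SVP in the gas phase of the chair path lies 5.2 kcal/mol below that of the boat path, and the chair path is favoured over the boat path, of the paths computed.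

Now to what sets the saddle points apart, one question at a time. For the progress of the bonds, by bond order is meant the Wiberg bond order in the IAO basis, at B3LYP-D3(BJ)/def2-SVP. How far along is each ring? The computed answer is that the mean share of their change in bond order that the two forming and breaking bonds have made at the boat transition state, 44%, and that at the chair transition state, 42%, are about the same, and the transition state is central in both paths. Which of the two bonds is further? O3-C6 is further along than C7-C4 at the chair transition state, and at the boat transition state, C7-C4 is less advanced than O3-C6. As for how evenly the bonds change, the synchronicity at the chair transition state, 0.67, is larger than that at the boat transition state, 0.55. For the breaking bond, O3-C6 at the chair transition state, 1.95 Å, is shorter than that bond at the boat transition state, 2.05 Å. The products are the same, and the reaction energy in electronic energy between the separate, relaxed molecules of the two sides at ωB97M-V/def2-TZVP//B3LYP-D3(BJ)/def2-SVP in the gas phase on the boat path, -19.6 kcal/mol, and that on the chair path, -19.6 kcal/mol, are about the same.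

And the length of the forming bond at the transition state?

In this pair the lower barrier in electronic energy above the reactant at its lowest located minimum at ωB97M-V/def2-TZVP//B3LYP-D3(BJ)/def2-SVP in the gas phase goes with the shorter C7-C4 distance at the transition state.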